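Question: for the rearrangement `C[C:5](N)(/[N:6]=[CH:3]/N)[N:4](C)N>>C/[C:5](N)=[N:6]\[CH:3](N)[N:4](C)N`, what would one forecast from the structures alone for the barrier, for the lengths of the two changing bonds and for the position of the transition state, and what does the calculation give?

The forecaster pictured the step as a nitrogen substituent handed from one carbon to another across the nitrogen that sits between them. It reasoned that the transition state should be a ring of four atoms with the migrating nitrogen bridging both carbons. The forecaster thought that the lone pairs on the migrating nitrogen and on the central nitrogen would let the migrating atom interact with both carbons, and that this would ease the four-centre arrangement. It reasoned as well that the small ring would force poor angles, that the lone pair of the central nitrogen would have to reorganise, and that charge separation would develop. The forecaster concluded that the barrier would be high but not prohibitive. For the geometry, the forecaster expected both partial bonds to be long and alike, with the forming bond expected to be slightly the longer of the two. It argued that a product of lower energy should pull the transition state somewhat toward the reactant side. The forecaster judged that the near-balance of the two bonds should make the transition state central.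

Now the structures as drawn. In the reactant `C[N:4](N)[C:5](C)(N)/[N:6]=[CH:3]/N` the carbon C5 bears a methyl group, an amino group, the nitrogen N6 and the hydrazine nitrogen N4, while C3 is doubly bonded to N6 and bears an amino group. In the product `C/[C:5](N)=[N:6]\[CH:3](N)[N:4](C)N` N4 sits on C3. Between the two pictures N4-C5 breaks and C3-N4 forms. C5-N6 rises to a double bond, and C3-N6 drops to a single bond. The reacting atoms C5, N6, C3 and N4 form a ring of four atoms at the saddle point.

The geometry of that ring comes next. The calculation gives lengths of 2.27 Å for N4-C5 and 2.22 Å for C3-N4 at the transition state. To ask how much bonding is left at these distances a convention is needed: bond orders are Wiberg bond orders in the IAO basis and charges are IAO charges, at B3LYP-D3(BJ)/def2-SVP on the data set's geometries. The calculation gives a bond order of 0.29 for N4-C5 at the transition state and a bond order of 0.34 for C3-N4. On the share of its change that each bond has made: N4-C5 stands at 70% of its change in bond order, and C3-N4 stands at 33% of its change in bond order. On the pair as a whole, the two forming and breaking bonds have made 52% of their change in bond order on average. The two bonds of the ring that flank N6 show, by the calculation, a bond order of 1.34 for C5-N6 and a bond order of 1.36 for C3-N6. On the question of charge separation the calculation finds N4 with a charge of -0.33 e, C5 with a charge of 0.32 e and C3 with a charge of 0.16 e.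

The remaining question is how high the saddle point stands, and for that a convention on energies is required: energies are given in electronic energy at B3LYP-D3/TZVP in the gas phase, unless something else is named, and a barrier is counted from the reactant as the data set optimised it on its own. The RGD1 data set reports no path followed from this saddle point at a DFT level; it assigned the saddle point to this reaction with a trained classifier; the energies, at B3LYP-D3/TZVP, are the set's own, and the bond orders and charges are ours, at B3LYP-D3(BJ)/def2-SVP on the set's geometries. The data set lists this step in the opposite direction: the side told here as the reactant is the one that it lists as the product, and the barrier told here is counted from the data set's own energies of the saddle point and of that side. For the step as told above the calculation gives a 43.2 kcal/mol barrier in electronic energy at B3LYP-D3/TZVP in the gas phase (above the reactant as the data set optimised it on its own). For the balance between the two sides it gives a reaction energy of -0.2 kcal/mol in electronic energy at B3LYP-D3/TZVP in the gas phase (between the molecules of the two sides, each as the data set optimised it on its own). For the way back it gives a 43.5 kcal/mol reverse barrier in electronic energy at B3LYP-D3/TZVP in the gas phase (above the product as the data set optimised it on its own).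

The verdicts come item by item. On the barrier: the blind forecast of 35.0 kcal/mol for the barrier in electronic energy at B3LYP-D3/TZVP in the gas phase (above the reactant as the data set optimised it on its own) lies 8.2 kcal/mol under the calculated value. On the breaking bond: the blind forecast of 1.95 Å for N4-C5 at the transition state is 0.32 Å shorter than the calculated value. On the forming bond: the forecast of 2.05 Å for C3-N4 is 0.17 Å shorter than the calculated value. On the position of the transition state: the blind forecast that the transition state would be central holds: this is a central transition state.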